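At the reactant end of the path, before any bond has started to change, two molecules are joined by no bond. The step as drawn is `Cl[C:1]([CH:3]=[C:6]=[O:9])=[O:4].COC(=O)[CH:7]=[O:8]>>COC(=O)[C@@H:7]1[O:4][C:1](Cl)=[CH:3][C:6](=[O:9])[O:8]1`. The step drawn here, read from left to right, is a [4+2] cycloaddition of an alpha-oxoketene with a carbonyl compound to a 1,3-dioxin-4-one.

The alpha-oxoketene is a chain of three carbons. C1 is the carbon of an acid chloride: it carries the chlorine, a double bond to O4 and a single bond to C3. C3 carries one hydrogen and a double bond to C6, and C6 carries a double bond to O9, so C3, C6 and O9 make up the ketene unit. The carbonyl compound is methyl glyoxylate. Its aldehyde carbon C7 carries one hydrogen, a double bond to O8 and a methyl ester group, whose carbonyl carbon is bonded directly to C7. The four atoms O4, C1, C3 and C6 are the four-atom component of the cycloaddition; C7 and O8 are the two-atom component.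

Two bonds form, and each joins one molecule to the other. O4-C7 is a new bond between the acid chloride oxygen and the aldehyde carbon. C6-O8 is a new bond between the central ketene carbon and the aldehyde oxygen. No bond breaks. Within the alpha-oxoketene, C1-C3 rises to a double bond, O4-C1 drops to a single bond, and C3-C6 drops to a single bond. Within the aldehyde, C7-O8 drops to a single bond.

The product is `COC(=O)[C@H:7]1[O:8][C:6](=[O:9])[CH:3]=[C:1](Cl)[O:4]1`, a six-membered ring that runs C7, O4, C1, C3, C6, O8 and back to C7. The chlorine stays on C1, which now stands between ring oxygen O4 and C3. C3 keeps its hydrogen. C6 is now the carbonyl carbon of a ring ester, with O9 outside the ring and O8 inside it. C7 now carries two ring oxygens, its hydrogen and the methyl ester group, and it is the one stereocentre drawn in the product. In the transition state of the step, a carbonyl group is turned s-cis to the reacting double bond beside it.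

A bond's progress is the share made of its change in Wiberg bond order from end to end of the path; the energies, electronic, in the gas phase, at B3LYP-D3(BJ)/def2-SVP, count from the complex of the two partners. 7.4 kcal/mol is the barrier, -13.1 kcal/mol the reaction energy. The saddle point has O4-C7 at 2.00 Å (bond order 0.28) and C6-O8 at 1.86 Å (bond order 0.37). There the two forming bonds have come 34% of their way on the mean; in its class, 136 steps computed alike, the median is 24% and eight of ten lie between 19% and 32%: this step lies over the upper end of that span. Up to a reaction energy of -22.6 kcal/mol, their median, these steps make up the more downhill half, with saddle points at a median of 22%; the other half at 27%: in this class the bonds have come less far at the saddle points of the more downhill steps; this step is of the less downhill half. Over 154 classes computed alike the classes' saddle points lie at a median of 26% in the most downhill third of the classes, by their median reaction energies (-108.0 kcal/mol to -35.0 kcal/mol), of 39% in the middle third and of 51% in the third at the uphill end (-10.0 kcal/mol to +38.3 kcal/mol); this step's class, at -22.6 kcal/mol, stands in the middle third; for related steps textbooks know this direction, the more downhill the earlier the saddle point, as the Hammond postulate. Eight of ten or more of the steps of this step's class keep within 8 points of its median; allow for as much on a next step of the class; less far the more downhill that next step is.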